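`C/[CH:9]=[N:2]\[C:6](O)=[CH2:5]`

A methyl group and one hydrogen sit on C9, a hydroxyl group sits on C6, and C5 is a methylene end with two hydrogens, in the reaction `C/[CH:9]=[N:2]\[C:6](O)=[CH2:5]>>C[C@@H:9]1[N:2]=[C:6](O)[CH2:5]1`. A carbon-carbon bond forms, a carbon-nitrogen single bond becomes a double bond, a carbon-carbon double bond becomes a single bond and a carbon-nitrogen double bond becomes a single bond: this step and the other members of its class, steps that start from one molecule, taken from a public data set and computed anew, share this pattern of bonds. The class takes in which changing bonds share an atom and leaves out all else in a structure; in size the members go up to 10 non-hydrogen atoms.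

What is the starting molecule? It is one open chain in which C5, C6, N2 and C9 stand in that order, with the methyl group attached at C9. Two double bonds, C5-C6 and C9-N2, lie on either side of the single bond C6-N2. The hydroxyl group on C6 makes the carbon end an enol unit, and N2 bears no hydrogen. No atom in either structure carries a formal charge.

Which bonds change? The two ends of this stretch, C5 and C9, are joined as C9-C5 forms. C6-C5 drops to a single bond, C6-N2 rises to a double bond, and C9-N2 drops to a single bond. At the saddle point the reacting atoms form a ring of four atoms.

What is new in the product? The new feature of `C[C@H:9]1[CH2:5][C:6](O)=[N:2]1` is a ring of four atoms. Its C9 is a stereocentre bearing the methyl group and one hydrogen, and its C6 now holds the hydroxyl group on a carbon-nitrogen double bond.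

Geometries from B3LYP-D3(BJ)/def2-SVP; on them electronic energies in the gas phase, barriers from the minimum at the reactant end of the path.

Between B3LYP/def2-SVP and B3LYP-D3(BJ)/def2-SVP this step's barrier moves by -0.1 kcal/mol: from 37.9 kcal/mol to 37.8 kcal/mol. For that change the class's median is -0.3 kcal/mol over 289 steps computed alike; eight of ten lie between -0.8 kcal/mol and +0.1 kcal/mol; this step lies inside that span. A small median move, -0.3 kcal/mol: the allowance is what to mind; for a next step computed alike expect the barrier at B3LYP-D3(BJ)/def2-SVP within 0.5 kcal/mol of its barrier at B3LYP/def2-SVP plus the class's median: it held in eight of ten or more of these steps. Left as it stands, this step's 37.9 kcal/mol at B3LYP/def2-SVP lies 0.1 kcal/mol from its barrier at B3LYP-D3(BJ)/def2-SVP; the class's median added gives a sum of 37.6 kcal/mol, 0.2 kcal/mol away: within the allowance; here the barrier at B3LYP/def2-SVP taken as it is lies nearer than the sum. The 289 steps counted include this step.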